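`N#C[C:8]1=[CH:6]CC[CH:7]=[CH:9]1.N#C[CH:4]=[CH2:5]`

Two carbon-carbon bonds have to be made in this step: C6-C5 forms and C7-C4 forms. No bond of the drawn structures is lost outright. Within the diene `N#C[C:8]1=[CH:6]CC[CH:7]=[CH:9]1`, C6-C8 drops to a single bond and C9-C7 drops to a single bond, while C8-C9 rises to a double bond. In the alkene `N#C[CH:4]=[CH2:5]`, C5-C4 drops to a single bond. One cyano group stands on C8 of the diene and another on C4 of the alkene. The product `N#C[C:8]1=[CH:9][C@H:7]2CC[C@@H:6]1[CH2:5][C@H:4]2C#N` is bicyclic and keeps both cyano groups. At the saddle point the reacting atoms C4, C5, C6, C8, C9 and C7 form a ring of six atoms, and the approach is endo.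

The saddle point and the minima on both sides were optimised at B3LYP-D3(BJ)/def2-SVP; every other level discussed below enters as a single point on those geometries. How high is the barrier at the level of the geometries, and how far does the number depend on the level that is chosen? What this case shows is limited to four levels and one saddle point. As to convention, what follows is electronic energy at B3LYP-D3(BJ)/def2-SVP in the gas phase wherever nothing else is named, with each barrier counted from the separated molecules.

For the approach of the two molecules the optimisation level yields a barrier of 12.2 kcal/mol in electronic energy above the separated molecules at B3LYP-D3(BJ)/def2-SVP in the gas phase. The step ends with a reaction energy of -37.5 kcal/mol in electronic energy between the separate, relaxed molecules of the two sides at B3LYP-D3(BJ)/def2-SVP in the gas phase.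

Which value comes with the other basis sets? The first single point returns a barrier of 11.8 kcal/mol in electronic energy above the separated molecules at B3LYP-D3(BJ)/6-31G(d)//B3LYP-D3(BJ)/def2-SVP in the gas phase. In terms of the shift, set against B3LYP-D3(BJ)/def2-SVP, B3LYP-D3(BJ)/6-31G(d)//B3LYP-D3(BJ)/def2-SVP moves the barrier, counted from the separated molecules, by 0.5 kcal/mol, which counts as about the same, both in electronic energy in the gas phase. Next in the series stands a barrier of 15.7 kcal/mol in electronic energy above the separated molecules at B3LYP-D3(BJ)/def2-TZVP//B3LYP-D3(BJ)/def2-SVP in the gas phase. Here, set against B3LYP-D3(BJ)/def2-SVP, B3LYP-D3(BJ)/def2-TZVP//B3LYP-D3(BJ)/def2-SVP raises the barrier, counted from the separated molecules, by 3.5 kcal/mol, both in electronic energy in the gas phase. The same single points assign the step a reaction energy of -30.6 kcal/mol in electronic energy between the separate, relaxed molecules of the two sides at B3LYP-D3(BJ)/def2-TZVP//B3LYP-D3(BJ)/def2-SVP in the gas phase.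

What does the remaining level give? Its single points afford a barrier of 17.1 kcal/mol in electronic energy above the separated molecules at ωB97X-D/def2-SVP//B3LYP-D3(BJ)/def2-SVP in the gas phase, alongside a reaction energy of -44.3 kcal/mol in electronic energy between the separate, relaxed molecules of the two sides at ωB97X-D/def2-SVP//B3LYP-D3(BJ)/def2-SVP in the gas phase. For this last case, set against B3LYP-D3(BJ)/def2-SVP, ωB97X-D/def2-SVP//B3LYP-D3(BJ)/def2-SVP raises the barrier, counted from the separated molecules, by 4.8 kcal/mol, both in electronic energy in the gas phase. Outside that comparison, ωB97M-V/def2-TZVP, which benchmarks usually find more accurate, gives this step a barrier of 19.5 kcal/mol and a reaction energy of -39.4 kcal/mol on the same geometries.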